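`[H]/[N:2]=[CH:8]/[CH:9]([C:4]#N)[OH:5]`

A ring of six reacting atoms at the saddle point, C4, C8, N2, H5, O5 and C9 taken round the ring, holds every bond change of this step: `[H]/[N:2]=[CH:8]/[CH:9]([C:4]#N)[OH:5]>>N#[C:4][CH:8]([NH2:2])[CH:9]=[O:5]`. The steps of one class all share one pattern of changing bonds between the same elements; in this step a carbon-carbon bond forms, a hydrogen-nitrogen bond forms, a carbon-carbon bond breaks, a hydrogen-oxygen bond breaks, a carbon-oxygen single bond becomes a double bond and a carbon-nitrogen double bond becomes a single bond; the members are steps that start from one molecule, taken from a public data set and computed anew. Of a structure only the changing bonds, and which of them have an atom in common, decide on membership; 10 non-hydrogen atoms is the largest member's size. The reactant is a neutral open chain of three carbons, with an imine at one end and a cyano group at the other. The imine nitrogen N2 carries one hydrogen and a double bond to C8. C8 carries one hydrogen and a single bond to C9. C9 is the middle carbon of the chain: it bears one hydrogen, the hydroxyl group made of O5 and H5, and the cyano group through its carbon C4. The two atoms that change partners are C4 and H5. C9-C4 breaks and C8-C4 forms. C8 and C9 are neighbours, so the new bond to C4 lies one atom along the chain from the old one. O5-H5 breaks and N2-H5 forms. C9-O5 rises to a double bond, and C8-N2 drops to a single bond. New in the product are the carbon C8, bearing the cyano group, an amino group and one hydrogen, and the aldehyde carbon C9, bearing O5 as its carbonyl oxygen and one hydrogen. The two barriers told here count from the minimum at the reactant end of the path; in this class one molecule passes through the saddle point; all at B3LYP-D3(BJ)/def2-SVP, geometries and harmonic frequencies too, as an ideal gas at 298.15 K and 1 atm. To the electronic barrier are added the changes in zero-point energy and thermal enthalpy and the entropy term, which is minus the temperature times the change in entropy. -1.6 kcal/mol: that is the correction of this step, whose barrier is 35.7 kcal/mol in electronic energy and 34.1 kcal/mol in free energy. Among 30 steps of this class the correction runs from -4.2 kcal/mol to -1.8 kcal/mol in four cases of five, with -2.8 kcal/mol as its median; the step told here lies over that range. Taking 2.8 kcal/mol off the electronic barrier of each of these steps gave the one in free energy to within 1.4 kcal/mol in at least four cases in five: the margin to keep. 35.7 kcal/mol less 2.8 kcal/mol leaves 32.9 kcal/mol; computed: 34.1 kcal/mol; the gap, 1.2 kcal/mol, lies inside the margin; the margin is the longer of that range's two sides from the median, so a step beyond the end nearer the median can still lie inside it.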